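Start with the groups on the left side of `CC(C)OC[CH:5]=[O+:2][BH-:6](C)C>>CC(C)OC[CH2:5][O:2][B:6](C)C`: boron B6 carries two methyl groups and the hydrogen H6, and it is tied to the oxygen O2. That oxygen is double-bonded to C5, the carbon of an aldehyde, and it carries the formal plus charge, while B6 carries the formal minus charge. C5 bears one hydrogen of its own and a methylene group. The methylene group holds an ether oxygen, and that oxygen holds an isopropyl group, so one carbon stands between C5 and the ether oxygen. The reactant as a whole is a neutral adduct: a dimethylborane held on the oxygen of an aldehyde. In the one step drawn, H6 passes from boron to carbon: the B6-H6 bond breaks, the H6-C5 bond forms, and in the same step C5-O2 drops to a single bond. The product carries no formal charges: C5 now bears two hydrogens, O2 is singly bonded to C5 and B6, and B6 has three neighbours, O2 and its two methyl groups.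

A card (a summary in numbers, counted over reactions of one class) of this reaction's class rests on 44 reactions that we have computed ourselves; each is, as drawn, a hydride shift from boron to carbon in the Lewis adduct of a borane and a carbonyl compound; they all start from the adduct of an aldehyde whose formyl group stands on a CH2 group, and borane or dimethylborane, and have their barrier counted from that adduct, not from the free reactants. A barrier counts from the minimum at the reactant end of the path; all energies are electronic, at ωB97M-V/def2-TZVP//B3LYP-D3(BJ)/def2-SVP in the gas phase. Eight of ten barriers of the card lie between 9.7 kcal/mol and 14.0 kcal/mol; the median is 12.6 kcal/mol. Estimating each member by the median of all the others gives a mean absolute error of 1.6 kcal/mol, and 73% of the members come out within two kcal/mol. The card's estimate for this reaction, made without it, comes to 12.6 kcal/mol. This reaction's own calculation finds a barrier of 10.7 kcal/mol. Of the card's barriers eight in ten fill a range, and this one lies inside it. The estimate stands 1.9 kcal/mol too high, which is about as large as the 1.6 kcal/mol that the card errs by on the mean. At the saddle point, H6-C5 spans 1.92 Å to 2.12 Å over the card's middle eight tenths, is estimated at 2.05 Å and calculated at 1.94 Å; B6-H6 spans 1.24 Å to 1.26 Å over the card's middle eight tenths, is estimated at 1.25 Å and calculated at 1.25 Å.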